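Here is my step: `[CH2:4]=[S+:3][O-:1].C[C:2](C)=[CH:6]c1ccncc1>>C[C:2]1(C)[O:1][S:3][CH2:4][C@@H:6]1c1ccncc1`. The forecaster pictured a three-atom dipole with its ends at C4 and O1. The step drawn here, read from left to right, is a 1,3-dipolar cycloaddition of a sulfine (a thiocarbonyl oxide) to an alkene. Partner A is `[CH2:4]=[S+:3][O-:1]`, which bears O1, S3 and C4, and partner B is `C[C:2](C)=[CH:6]c1ccncc1`, which bears C2 and C6.

I read the drawing. O1, S3 and C4 sit in a chain. C2 carries two methyl groups. C6 carries the pyridine ring. Two bonds form, C4-C6 and O1-C2. The product holds a five-membered ring of O1, S3, C4, C6 and C2.

Now the forecaster's line of thought. It reasoned that the oxygen would have to reach C2 past two methyl groups. It thought those methyls would make C2 the more electron-rich end (probably a mistake, since they push the π electrons towards C6) and, on that premise, that the oxygen would find no great electronic reward at C2. It argued that the pyridine ring should stabilise developing charge or radical character at C6. The forecaster concluded that C4-C6 should be noticeably shorter at the transition state and that O1-C2 should stay long.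

The forecaster judged the sulfine a modest dipole and the alkene unactivated. It expected the loss of conjugation between the alkene and the ring to add a cost. The forecaster concluded that these features would show in the barrier. It reasoned that one bond would be advanced and that the other would have hardly begun. It expected an exothermic step from the two new single bonds. The forecaster concluded that the transition state should sit midway, neither early nor late.

I turn to the calculation and commit to one thing at a time. The level is ωB97M-V/def2-TZVP//B3LYP-D3(BJ)/def2-SVP in the gas phase and the energies are given in electronic energy, unless something else is named; a barrier is counted from the separated molecules. I start with the whole step, which comes out with a reaction energy in electronic energy between the separate, relaxed molecules of the two sides at ωB97M-V/def2-TZVP//B3LYP-D3(BJ)/def2-SVP in the gas phase that comes to -38.0 kcal/mol. On the way there, the molecules face a barrier in electronic energy above the separated molecules at ωB97M-V/def2-TZVP//B3LYP-D3(BJ)/def2-SVP in the gas phase that comes to 18.0 kcal/mol. The blind forecast of 22.0 kcal/mol for the barrier in electronic energy above the separated molecules at ωB97M-V/def2-TZVP//B3LYP-D3(BJ)/def2-SVP in the gas phase came out 4.0 kcal/mol too high.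

What shape does the path have? The path runs in one stage. Which pair of frontier orbitals sits closer? The gap from the HOMO of partner B to the LUMO of partner A at B3LYP-D3(BJ)/def2-SVP, 4.2 eV, is smaller than the gap from the HOMO of partner A to the LUMO of partner B at B3LYP-D3(BJ)/def2-SVP, 6.0 eV.

I go to the saddle point and take the carbon-carbon contact. The optimised structure has a C4-C6 distance of 2.21 Å at the transition state. The forecast of 2.15 Å for C4-C6 came out 0.06 Å too short, which counts as a hit.

Next I take the carbon-oxygen contact, where the calculation shows an O1-C2 distance of 2.25 Å. The forecast of 2.40 Å for O1-C2 came out 0.15 Å too long, which counts as a hit.

I check where both contacts end up. The product end has a C4-C6 distance of 1.53 Å at the product end of the path and an O1-C2 distance of 1.45 Å.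

Distances alone leave me short, so I need bond orders. Charges are IAO charges and bond orders are Wiberg bond orders in the IAO basis, at B3LYP-D3(BJ)/def2-SVP. The bond order of C4-C6 at the transition state, 0.39, is larger than that of O1-C2, 0.27. In the bonds of the old framework I read C4-S3 with a bond order of 1.36 at the transition state, C6-C2 with a bond order of 1.41 and S3-O1 with a bond order of 1.14.

How far have the new bonds come? C4-C6 has made 39% of its change in bond order. O1-C2 has made 29% of its change in bond order. On average the two forming bonds stand at 34% of their change in bond order. The pair shows a synchronicity of 0.86 at the transition state. The two bonds form more evenly than in the forecaster's guess of one advanced and the other hardly begun.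

Where on the path does this saddle point stand? The blind forecast that the transition state would be central does not hold: this is an early transition state.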